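The reactant `[H]/N=[C:3](\[CH:6]=O)[C:5](C)=[CH2:9]` is an open chain. C3 carries the imine nitrogen, the formyl carbon C6 and the alkene carbon C5; C5 in turn carries a methyl group and the terminal methylene carbon C9. In the product `C[C:5]([CH2:9][CH:6]=O)=[C:3]=N` the formyl group sits on C9, and C3 is left with two neighbours, the nitrogen and C5. Reading one drawing against the other gives the bond changes. C3-C6 breaks. C6-C9 forms. C3-C5 rises to a double bond, and C5-C9 drops to a single bond. The formyl group thus travels from one end of the three-carbon unit C3, C5, C9 to the other end, while the double bond of that unit moves the opposite way. At the transition state the reacting atoms C3, C5, C9 and C6 form a ring of four atoms, closed by the bond that is being given up and the bond that is being made.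

How high is the barrier of such a shift, and what can be said of it from related reactions alone? An estimate of this sort needs a set of reactions to count over. The members of the class share this much: C6-C9 forms, C3-C6 breaks, and C3-C5 and C5-C9 change their bond order, from one reactant molecule, in the RGD1 data set, computed anew at B3LYP-D3(BJ)/def2-SVP. Nothing else is shared by rule. The numbers of the class are counted over 55 of the reactions of this class from the RGD1 data set that we have computed anew, each with a path of our own that joins its two ends. A convention for the energies comes next: what follows is electronic energy at ωB97M-V/def2-TZVP on geometries from B3LYP-D3(BJ)/def2-SVP in the gas phase wherever nothing else is named, with each barrier counted from the minimum at the reactant end of the path. Counted in this way, the set has a median barrier of the class of 66.0 kcal/mol in electronic energy above the minimum at the reactant end of the path. This median is the anchor. Toward the bottom of the spread stands a 10th-percentile barrier of the class of 47.8 kcal/mol. The energy change from one end of the path to the other is described by a median reaction energy of the class of 6.2 kcal/mol in electronic energy.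

What does the card say for the present shift of the formyl group? Here the class card's estimate of 66.2 kcal/mol for the barrier in electronic energy above the minimum at the reactant end of the path at ωB97M-V/def2-TZVP//B3LYP-D3(BJ)/def2-SVP in the gas phase, made without this reaction, came out 3.5 kcal/mol too high. How good is an estimate of this kind over the whole set? The test, in which the median of the others stands in for the one removed, yields a mean absolute error of 13.1 kcal/mol for the card's own estimate of the barrier in electronic energy (the median of the other members), each member left out in turn. In the same test, for 7% of the members the left-out estimate lies within two kcal/mol of the calculated barrier.

The reaction's own energies follow. The optimised saddle point corresponds to a 62.7 kcal/mol barrier in electronic energy above the minimum at the reactant end of the path at ωB97M-V/def2-TZVP//B3LYP-D3(BJ)/def2-SVP in the gas phase. Between the two minima the calculation finds a reaction energy of 4.3 kcal/mol in electronic energy between the minima at the two ends of the path at ωB97M-V/def2-TZVP//B3LYP-D3(BJ)/def2-SVP in the gas phase.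

The four-atom ring leaves a question of geometry: how long are the two changing bonds to C6 at the saddle point? The spread in the set is marked by a 10th-percentile C6-C9 length of 1.73 Å at the transition states of the class and by a 90th-percentile C3-C6 length of 2.33 Å. For the forming bond, the class card's estimate of 1.98 Å for C6-C9 at the transition state, made without this reaction, came out 0.06 Å too long. For the breaking bond, the class card's estimate of 1.96 Å for C3-C6 at the transition state, made without this reaction, came out 0.10 Å too long. In the optimised structure itself, C6-C9 at the transition state, 1.92 Å, is longer than C3-C6, 1.86 Å. Which of the two changes has come further there? To fix the measure, by bond order is meant the Wiberg bond order in the IAO basis, at B3LYP-D3(BJ)/def2-SVP. By that measure, at the transition state, C3-C6 and C6-C9 are about equally far along. Along the path, the saddle point is central.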